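The first partner, `C[C:4]#[N+:8][CH2-:3]`, is a chain of three reacting atoms. C3 is a methylene end that carries the formal negative charge, N8 in the middle carries the formal positive charge, and C4 is tied to N8 by a triple bond and bears a methyl group. The second partner, `C[C:5]1=[CH:1]C1`, is a three-membered ring with one double bond. Of the two carbons of that double bond, C5 bears a methyl group and C1 bears a hydrogen; the third ring atom is a methylene group.

The product `C[C:4]1=[N:8][CH2:3][C@H:1]2C[C@@:5]12C` tells which bonds have to change. C4-C5 forms, joining the two methyl-bearing carbons, and C3-C1 forms, joining the methylene end to the carbon with the hydrogen. C4-N8 drops from a triple to a double bond, and C5-C1 drops to a single bond and stays as the bond shared by the two rings of the product, a five-membered ring with nitrogen in it and the three-membered ring that was there from the start.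

Three things are open. Do the two new bonds change one after the other or side by side? Where on the path does the transition state lie? How high is the climb to it?

To follow the bonds a measure is needed: the charges are IAO charges and the bond orders are of Wiberg's kind, in the IAO basis. For the energies along the way, energies are given in electronic energy at B3LYP-D3(BJ)/def2-SVP in the gas phase, unless something else is named, and a barrier is counted from the complex of the two partners.

The place to begin is the reactant end of the path, and what there is to look at are the two gaps between the partners, from C4 to C5 and from C3 to C1. In the calculation, 2% into the stretch of the path in which the bonds change, the electronic energy at B3LYP-D3(BJ)/def2-SVP in the gas phase stands at 4.1 kcal/mol above the complex of the two partners; C4-C5 is 2.74 Å long (bond order 0.06), C3-C1 is 2.91 Å long (0.05).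

How high does the energy go from here? The computed path has a barrier in electronic energy above the complex of the two partners at B3LYP-D3(BJ)/def2-SVP in the gas phase that comes to 6.3 kcal/mol. On the same geometries the second method yields a barrier in electronic energy above the complex of the two partners at ωB97M-V/def2-TZVP//B3LYP-D3(BJ)/def2-SVP in the gas phase that comes to 7.5 kcal/mol.

Where does this highest point stand? By the position along the path, the transition state lies at 27% of the stretch of the path in which the bonds change. How do the two new bonds compare there? The bond orders say that at the transition state, C4-C5 and C3-C1 are about equally far along.

Next comes the product side of the path, where the same two distances and their bond orders are again the things to read, beside the energy. There, 75% into the stretch of the path in which the bonds change, the electronic energy at B3LYP-D3(BJ)/def2-SVP in the gas phase stands at 36.3 kcal/mol below the complex of the two partners; C4-C5 is 1.96 Å long (bond order 0.76), C3-C1 is 1.94 Å long (0.83).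

That leaves the question of sequence, which concerns the whole path and not one point of it. The calculation finds that along the path C3-C1 and C4-C5 change together.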